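What sits on the reacting atoms of `[F:3][C:2][Cl:6].C[SiH:7](C)C>>C[Si:7](C)(C)[C@@H:2]([F:3])[Cl:6]`? On the left, carbon C2 carries two atoms, fluorine F3 and chlorine Cl6, and silicon Si7 carries three methyl groups and hydrogen H7. As drawn, from left to right, this step is an insertion of a singlet carbene into the Si-H bond of a hydrosilane. What are the molecules, then? One partner on the left is the carbene `[F:3][C:2][Cl:6]`, and the other is trimethylsilane `C[SiH:7](C)C`. The right side holds a single molecule, `C[Si:7](C)(C)[C@@H:2]([F:3])[Cl:6]`, a silane with a chlorofluoromethyl group on silicon. Which bonds are new on that side? C2-Si7 forms, and C2-H7 forms. Which bond is gone? Si7-H7 breaks, and H7 passes from Si7 to C2. What stands at C2 in the product? Four different partners: Si7, H7, F3 and Cl6, and the drawing gives that centre a defined configuration. At Si7, C2 stands in the place of H7. The energies are electronic, in the gas phase; the geometries come from B3LYP-D3(BJ)/def2-SVP and stay the same at both levels; each reaction energy is taken between the separate, relaxed molecules of the two sides. For this step the calculation gives a reaction energy of -74.8 kcal/mol at B3LYP-D3(BJ)/def2-SVP and of -71.8 kcal/mol at B3LYP-D3(BJ)/def2-TZVP: a shift of +3.0 kcal/mol. Within the class, over 39 counted steps, the shift has its median at +4.1 kcal/mol; +3.0 kcal/mol to +4.9 kcal/mol holds eight of ten; this step is among those counted and lies at the lower end of that span. For a further step in this class, add 4.1 kcal/mol to the value at B3LYP-D3(BJ)/def2-SVP, and the result estimates that step's reaction energy at B3LYP-D3(BJ)/def2-TZVP; 1.1 kcal/mol is the margin, as far as that span reaches from the median; the margin tells how well the one level can stand in for the other in this class, not how accurate either is. Worked on this step, -74.8 kcal/mol plus 4.1 kcal/mol makes -70.7 kcal/mol; the value computed at B3LYP-D3(BJ)/def2-TZVP is -71.8 kcal/mol; the two values lie 1.1 kcal/mol apart, inside the margin.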